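The bonds at issue in `CO[C:9]1=[C:6](COC(C)=O)[C@H:3]2CC[C@@H:1]1[C:5]2=[O:8]>>CO[C:9]1=[CH:1]CC[CH:3]=[C:6]1COC(C)=O.[C-:5]#[O+:8]` are C3-C5 and C1-C5, and both break; no atom gains a new neighbour. C5 is the one-carbon bridge of the bicyclic ketone, joined to the ring atoms C1 and C3 and double-bonded to O8. The six-membered ring bridged by C5 carries a double bond between C6 and C9, with a methoxy group on C9 and an acetoxymethyl group on C6. In the ring left behind, C3-C6 rises to a double bond, C9-C1 rises to a double bond, and C6-C9 drops to a single bond; in the departing bridge, C5-O8 rises to a triple bond. As drawn, from left to right, this step is a cheletropic loss of carbon monoxide from a cyclic ketone to a diene.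

What stands open is a set of questions about one saddle point. How high is it? From which minimum is its height counted? How far does the figure move from one level to another on unchanged structures, and what does a continuum medium do to it?

Unless the sentence names something else, read every energy as electronic energy at ωB97M-V/def2-TZVP on geometries from B3LYP-D3(BJ)/def2-SVP in the gas phase and every barrier as measured from the reactant at its lowest located minimum. For this saddle point the calculation finds a 35.4 kcal/mol barrier in electronic energy above the reactant at its lowest located minimum at ωB97M-V/def2-TZVP//B3LYP-D3(BJ)/def2-SVP in the gas phase. The count can also start elsewhere, at the minimum where the path itself ends on the reactant side. From that starting point the step has a 35.4 kcal/mol barrier in electronic energy above the minimum at the reactant end of the path at ωB97M-V/def2-TZVP//B3LYP-D3(BJ)/def2-SVP in the gas phase.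

Next comes the level. The structures stay as they are, and only the energy evaluation changes. Level after level on the same structures (the saddle point and the minima on both sides, from B3LYP-D3(BJ)/def2-SVP), the barrier in electronic energy above the reactant at its lowest located minimum in the gas phase reads 31.5 kcal/mol at B3LYP-D3(BJ)/def2-SVP, 38.5 kcal/mol at PBE0-D3(BJ)/def2-SVP, 38.2 kcal/mol at ωB97X-D/6-311+G(d,p), 39.9 kcal/mol at ωB97X-D/def2-SVP and 35.4 kcal/mol at ωB97M-V/def2-TZVP. Each entry can also be read against the level on which the geometries were optimised, the first in that series. Read pair by pair, in electronic energy in the gas phase, the change from B3LYP-D3(BJ)/def2-SVP to PBE0-D3(BJ)/def2-SVP//B3LYP-D3(BJ)/def2-SVP raises the barrier, counted from the reactant at its lowest located minimum, by 7.0 kcal/mol. In the same way, in electronic energy in the gas phase, the change from B3LYP-D3(BJ)/def2-SVP to ωB97X-D/6-311+G(d,p)//B3LYP-D3(BJ)/def2-SVP raises the barrier, counted from the reactant at its lowest located minimum, by 6.7 kcal/mol. Likewise, in electronic energy in the gas phase, the change from B3LYP-D3(BJ)/def2-SVP to ωB97X-D/def2-SVP//B3LYP-D3(BJ)/def2-SVP raises the barrier, counted from the reactant at its lowest located minimum, by 8.4 kcal/mol.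

The last variation keeps the structures and surrounds them with a continuum. Two solvents enter, each through two models. At B3LYP-D3(BJ)/def2-SVP, in electronic energy, a conductor-like polarizable continuum model of acetonitrile in place of the gas phase raises the barrier, counted from the reactant at its lowest located minimum, by 2.6 kcal/mol. For the same solvent, at B3LYP-D3(BJ)/def2-SVP, in electronic energy, the SMD (solvation model based on density) continuum model of acetonitrile in place of the gas phase raises the barrier, counted from the reactant at its lowest located minimum, by 3.6 kcal/mol. Turning to the second solvent, at B3LYP-D3(BJ)/def2-SVP, in electronic energy, a conductor-like polarizable continuum model of toluene in place of the gas phase raises the barrier, counted from the reactant at its lowest located minimum, by 1.5 kcal/mol. With its other model, at B3LYP-D3(BJ)/def2-SVP, in electronic energy, the SMD (solvation model based on density) continuum model of toluene in place of the gas phase raises the barrier, counted from the reactant at its lowest located minimum, by 2.6 kcal/mol.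

That leaves the other end of the path, the diene `COC1=CCCC=C1COC(C)=O` together with carbon monoxide `[C-]#[O+]`. The step has a 2.0 kcal/mol reaction energy in electronic energy between the minima at the two ends of the path at ωB97M-V/def2-TZVP//B3LYP-D3(BJ)/def2-SVP in the gas phase. It has a 3.9 kcal/mol reaction energy in electronic energy between the minima at the two ends of the path at B3LYP-D3(BJ)/def2-SVP in the gas phase.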